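`[O:4]=C(c1cc(OC)c(OC)c(c1)OC)[c:9]1cn(-c2ccc(cc2)N)[cH:1][c:5]1-[c:3]1[cH:8]ccc[c:2]1[Cl:7]`

The bond C5-C3 is the part that moves. It joins a pyrrole ring to a chlorophenyl ring. I draw the whole molecule first.

`[O:4]=C(c1cc(OC)c(OC)c(c1)OC)[c:9]1cn(-c2ccc(cc2)N)[cH:1][c:5]1-[c:3]1[cH:8]ccc[c:2]1[Cl:7]`

I read the moving part off the drawing. What happens here is a rotation around the bond linking two aromatic rings, through the flat form. The nitrogen of the pyrrole ring carries an aminophenyl group. C9 carries a ketone, and the far side of that ketone is a trimethoxyphenyl ring. I keep one method for everything that follows. A neural network potential named OrbMol v2 provided energies and coordinates. I list the neighbours of the moving bond. Of the four atoms beside the axis, C2 bears a chlorine, C8 bears a hydrogen, C9 bears an acyl carbon and C1 bears a hydrogen.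

The forecaster, seeing only the drawing, began with the five-membered ring, whose outer bonds splay wider than those of a six-membered ring and ease every contact at this bond. In the flat form it saw the chlorine Cl7 pressing against the small hydrogen H1 on one side, while H8 was driven towards the aroyl-bearing C9 on the other, near the carbonyl carbon and either O4 or the trimethoxyphenyl ring. Each side thus paired one substituent with one hydrogen, and the forecaster judged this the easier passage, with no head-on meeting of chlorine and carbonyl. It reasoned that the ketone could twist further from the pyrrole plane, though its carbon stayed in that plane, and that both rings could bend and splay to soften the peak, with regained conjugation between the rings offsetting a little more. It settled on a moderate barrier, above that of a simple ortho-chloro biaryl on account of the neighbouring aroyl group and well short of hindered values. For the start it pictured strongly twisted ring planes, short of perpendicular, as some conjugation survived and the five-membered ring gave extra room.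

Now I open the calculation and follow the atoms. At the saddle point C9 faces C8 and C1 faces C2. A second flat form, C9 beside C2, was left out. I turn to the energies. Energies are gas-phase electronic energy, measured from the starting form, unless said otherwise. The path climbs to a saddle point 5.8 kcal/mol above the start in electronic energy. The path was traced from one starting conformer. I hold that against the forecast. The forecast of 10.0 kcal/mol for the barrier in electronic energy was 4.2 kcal/mol too high. The thermal correction gives a barrier of 7.0 kcal/mol in free energy at 298 K, Grimme's treatment of low modes. The end minus the start comes to 0.4 kcal/mol in electronic energy, and the two count as level. The free energy of the step at 298 K comes to 0.3 kcal/mol. I remind myself where these numbers come from. The potential imitates ωB97M-V/def2-TZVPD.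

I go back to the geometry. The twist of one ring against the other reads 5° in the transition structure, against about 50° at the start and about 65° at the end. The guess for the twist at the start, 58°, lay about 8° too wide. The dihedral angle C9-C5-C3-C2 measures 171° in the transition structure. I check each side of the passage in turn. Where C9 passes C8, O4···H8 closes to 2.07 Å in the transition state. At the saddle point, where C1 meets C2, H1···Cl7 is down to 2.40 Å. Last, I read the frame of the rings. At the transition state the angle C5-C3-C2 comes to 126°; it is 124° at the start and 122° at the end. C5-C3 is 1.47 Å at the start, 1.48 Å at the saddle and 1.48 Å at the end.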